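Look first at what sits on the reacting atoms in `COC[C:7]#[N+:1][S-:2].CC(C)(C)[C:9]#[CH:5]>>COC[c:7]1[n:1][s:2][c:9](C(C)(C)C)[cH:5]1`. C7 carries the methoxymethyl group and is bonded to N1, and N1 is bonded to S2. The drawing puts a formal positive charge on N1 and a formal negative charge on S2. On the other partner, C9 carries the tert-butyl group and C5 carries a hydrogen. Which bonds must form? C7-C5 and S2-C9 close the ring.

As drawn, from left to right, this step is a 1,3-dipolar cycloaddition of a nitrile sulfide to an alkyne.

What can you say from the structures alone? The forecaster reasoned that the dipole would be high in energy and weakly bound, with a small frontier-orbital gap toward the alkyne. It reasoned that the orbital match would be good and that bending the dipole would be cheap. The tert-butyl group on C9 and the unactivated alkyne should keep the barrier from being very small. For the reaction energy, the forecaster reasoned that two pi bonds would be traded for two new sigma bonds and a five-membered ring. It concluded that the unstable dipole should make the step run strongly downhill.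

Now fix the convention: energies are given in electronic energy at ωB97M-V/def2-TZVP//B3LYP-D3(BJ)/def2-SVP in the gas phase, unless something else is named, and a barrier is counted from the separated molecules. The calculation finds an 8.7 kcal/mol barrier in electronic energy above the separated molecules at ωB97M-V/def2-TZVP//B3LYP-D3(BJ)/def2-SVP in the gas phase. The blind forecast of 10.0 kcal/mol for the barrier in electronic energy above the separated molecules at ωB97M-V/def2-TZVP//B3LYP-D3(BJ)/def2-SVP in the gas phase lies 1.3 kcal/mol over the calculated value and counts as a hit.

Where else can you start the count? Your zero can also be the complex that the two partners form, and from there the saddle point stands at a 14.9 kcal/mol barrier in electronic energy above the complex of the two partners at ωB97M-V/def2-TZVP//B3LYP-D3(BJ)/def2-SVP in the gas phase. How far apart do the two zeros lie? Counted from the complex of the two partners the barrier in electronic energy at B3LYP-D3(BJ)/def2-SVP in the gas phase is 8.7 kcal/mol higher than counted from the separated molecules. Keep basis-set superposition in mind: with a double-zeta basis, partners that sit close use each other's basis functions, so the complex and the saddle point both come out a few kcal/mol too low relative to the separated molecules.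

Next, hold the geometries fixed and change the level: the barrier in electronic energy above the separated molecules in the gas phase, always with the saddle point and the minima on both sides as optimised at B3LYP-D3(BJ)/def2-SVP, comes to 2.6 kcal/mol at B3LYP-D3(BJ)/def2-SVP, 2.6 kcal/mol at B3LYP-D3(BJ)/6-31G(d), 6.7 kcal/mol at M06-2X/6-31G(d), 9.6 kcal/mol at M06-2X/def2-TZVP and 8.7 kcal/mol at ωB97M-V/def2-TZVP. What does each change do against the level of the geometries? Start with the basis: set against B3LYP-D3(BJ)/def2-SVP, B3LYP-D3(BJ)/6-31G(d)//B3LYP-D3(BJ)/def2-SVP moves the barrier, counted from the separated molecules, by 0.1 kcal/mol, which counts as about the same, both in electronic energy in the gas phase. Then comes a new functional: set against B3LYP-D3(BJ)/def2-SVP, M06-2X/6-31G(d)//B3LYP-D3(BJ)/def2-SVP raises the barrier, counted from the separated molecules, by 4.2 kcal/mol, both in electronic energy in the gas phase. The functional and basis can also change together: set against B3LYP-D3(BJ)/def2-SVP, M06-2X/def2-TZVP//B3LYP-D3(BJ)/def2-SVP raises the barrier, counted from the separated molecules, by 7.1 kcal/mol, both in electronic energy in the gas phase.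

And what if you surround the molecules with a continuum? Take the first solvent: going from the gas phase to a conductor-like polarizable continuum model of toluene at B3LYP-D3(BJ)/def2-SVP, in electronic energy, raises the barrier, counted from the separated molecules, by 1.6 kcal/mol, and going from the gas phase to the SMD (solvation model based on density) continuum model of toluene at B3LYP-D3(BJ)/def2-SVP, in electronic energy, raises the barrier, counted from the separated molecules, by 2.6 kcal/mol. Now take the second: going from the gas phase to a conductor-like polarizable continuum model of acetonitrile at B3LYP-D3(BJ)/def2-SVP, in electronic energy, raises the barrier, counted from the separated molecules, by 3.0 kcal/mol, and going from the gas phase to the SMD (solvation model based on density) continuum model of acetonitrile at B3LYP-D3(BJ)/def2-SVP, in electronic energy, raises the barrier, counted from the separated molecules, by 3.7 kcal/mol.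

Where does the step lead? The path ends with a reaction energy of -82.4 kcal/mol in electronic energy between the minima at the two ends of the path at ωB97M-V/def2-TZVP//B3LYP-D3(BJ)/def2-SVP in the gas phase. It also has a reaction energy of -75.5 kcal/mol in electronic energy between the minima at the two ends of the path at B3LYP-D3(BJ)/def2-SVP in the gas phase. The step shows a reaction energy of -88.6 kcal/mol in electronic energy between the separate, relaxed molecules of the two sides at ωB97M-V/def2-TZVP//B3LYP-D3(BJ)/def2-SVP in the gas phase. The blind forecast of -76.0 kcal/mol for the reaction energy in electronic energy between the separate, relaxed molecules of the two sides at ωB97M-V/def2-TZVP//B3LYP-D3(BJ)/def2-SVP in the gas phase lies 12.6 kcal/mol over the calculated value.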